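`CO[C@@:1]1(C(C)C)[CH:7]=[CH:5][C:2]1=O`

I look at the reactant first. It is a four-membered ring of carbon atoms with a carbonyl group in it. C1 carries a methoxy group and an isopropyl group. Its two ring neighbours are C2 and C7. C2 carries the carbonyl oxygen. C7 and C5 each carry one hydrogen, and a double bond joins them. C5 closes the ring to C2. So C1 bears four different groups, and the drawing fixes its configuration.

Now the whole step as drawn: `CO[C@@:1]1(C(C)C)[CH:7]=[CH:5][C:2]1=O>>CO/[C:1](C(C)C)=[CH:7]\[CH:5]=[C:2]=O`.

The step drawn here, read from left to right, is an electrocyclic ring opening of a cyclobutenone to a vinylketene.

I read the right side. The ring is gone. C1 now has a double bond to C7. C7 has a single bond to C5. C5 has a double bond to C2, and C2 keeps its double bond to oxygen. The methoxy and isopropyl groups stay on C1.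

Now the bookkeeping. C2-C1 breaks. C5-C7 drops to a single bond. C7-C1 rises to a double bond. C2-C5 rises to a double bond. That makes four bonds in play. C2-C1 is the one I will watch.

What would a forecaster say from these structures alone? The forecaster reasoned that no intermediate could sit between the four-membered ring and the open chain. It expected a path in one stage through a single saddle. The forecaster pictured the breaking of C2-C1 and the shift of the double bonds moving together. The transition state should then lie roughly midway. The forecaster argued that the methoxy group on C1 would rotate outward and lend its lone pair to the breaking bond, but it mistook the direction: the drawn product has that group cis to C5, so the group rotates inward. By the same mistake, the forecaster thought that the isopropyl group would rotate inward at a small cost, though in the drawn step it rotates outward. From these mistaken premises the forecaster concluded that the methoxy effect should outweigh that cost. The barrier should then sit below that of the unsubstituted ring.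

Three questions wait: the place of the transition state, the height of the barrier, the shape of the path.

I fix the terms now: energies are given in electronic energy at B3LYP-D3(BJ)/def2-SVP in the gas phase, unless something else is named, and a barrier is counted from the minimum at the reactant end of the path. Bond orders are Wiberg bond orders in the IAO basis.

I walk the path from the reactant end. I stop on the climb and read the breaking bond. At 48% of the stretch of the path in which the bonds change the electronic energy at B3LYP-D3(BJ)/def2-SVP in the gas phase is 28.0 kcal/mol above the minimum at the reactant end of the path, with C2-C1 at 1.99 Å (bond order 0.57).

Where does the transition state lie? The transition state comes at 62% of the stretch of the path in which the bonds change. The breaking bond has its own mark on that stretch. C2-C1 reaches half of its change at 56% of that stretch. The blind forecast that the transition state would be central holds: judged by how far the bond changes have come, the transition state is central.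

What does C2-C1 look like at the saddle? At 62% of the stretch of the path in which the bonds change the electronic energy at B3LYP-D3(BJ)/def2-SVP in the gas phase is 31.3 kcal/mol above the minimum at the reactant end of the path, with C2-C1 at 2.11 Å (bond order 0.40).

How high is that saddle? The calculation gives a barrier of 31.3 kcal/mol in electronic energy above the minimum at the reactant end of the path at B3LYP-D3(BJ)/def2-SVP in the gas phase. Beside it stands a barrier of 36.2 kcal/mol in electronic energy above the minimum at the reactant end of the path at ωB97M-V/def2-TZVP//B3LYP-D3(BJ)/def2-SVP in the gas phase. On the height: the blind forecast of 24.0 kcal/mol for the barrier in electronic energy above the minimum at the reactant end of the path at B3LYP-D3(BJ)/def2-SVP in the gas phase lies 7.3 kcal/mol under the calculated value.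

Now the shape of the whole path. The blind forecast that the path would run in one stage holds: the path runs in one stage.

I go past the saddle and look at the same bond once more. At 96% of the stretch of the path in which the bonds change the electronic energy at B3LYP-D3(BJ)/def2-SVP in the gas phase is 19.2 kcal/mol above the minimum at the reactant end of the path, with C2-C1 at 2.40 Å (bond order 0.11). At 96% of that stretch the path is not yet at its end: the energy there lies 26.9 kcal/mol above the minimum at the product end of the path. Last comes a reaction energy in electronic energy between the minima at the two ends of the path at B3LYP-D3(BJ)/def2-SVP in the gas phase that comes to -7.7 kcal/mol.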